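The forecaster had the drawn structures, the list of bonds that change, and nothing else; no geometry and no energy. The reactants are methanol, `C[OH:8]`, and the charged three-nitrogen chain `[H]/[N:7]=[NH+:3]\[N:5]=C(\C)[O-]`. The product is the single molecule `CC(=O)[NH:5][NH:3][NH:7][O:8]C`. Read off the drawings, N7-O8 forms, N5-H8 forms, and O8-H8 breaks. The methoxy oxygen is bonded to the terminal nitrogen N7 in the product, and the former H8 sits on N5, the nitrogen next to the acetyl carbon. The reacting atoms N7, N3, N5, H8 and O8 form a ring of five at the transition state.

From these drawings the forecaster reasoned that bringing an oxygen lone pair up to a nitrogen end would be unfavourable. It expected the new nitrogen-oxygen bond to be weak, and it expected lone-pair repulsion to build as the two atoms approach. The forecaster argued that the acyl group should pull charge away from N5, so that N5 would be a poorer base and the proton transfer would be harder. It also thought that the small ring would force a bent proton transfer, which should add to the cost. These were the considerations from which the forecaster inferred its barrier.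

For the geometry, the forecaster pictured the proton as roughly shared between O8 and N5, so that O8-H8 would be clearly stretched. It reasoned that this would give the oxygen methoxide-like character. The forecaster thought that N7-O8 would still be long beside its product length. With a shared proton and a partly made heavy-atom bond, the forecaster judged that the transition state should be central.

The saddle point and the energies are the RGD1 data set's: electronic energies at B3LYP-D3/TZVP in the gas phase, each side as the set optimised it, each molecule on its own. The set assigned the saddle point to this reaction with a trained classifier and reports no path followed from it at a DFT level. Bond orders (Wiberg, IAO basis) and IAO charges are ours, at B3LYP-D3(BJ)/def2-SVP on the set's geometries.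

The geometry comes first. The optimised saddle point has N7-O8 measuring 2.20 Å at the transition state. For this nitrogen-oxygen distance, the forecast of 1.95 Å for N7-O8 came out 0.25 Å too short. The bond of methanol that breaks is found as O8-H8 measuring 1.59 Å. The forecast of 1.20 Å for O8-H8 came out 0.39 Å too short. On the other side of the hydrogen, the structure shows N5-H8 measuring 1.09 Å.

The bond orders describe the same picture. They come out as an O8-H8 bond order of 0.21 and an N5-H8 bond order of 0.69, beside an N7-O8 bond order of 0.34. As shares of the change between reactant and product, O8-H8 has made 77% of its change in bond order, and N5-H8 has made 77% of its change in bond order. For the heavy-atom bond, N7-O8 has made 40% of its change in bond order. On average the three forming and breaking bonds stand at 64% of their change in bond order.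

Now the energies. In the calculation the product side stands at a reaction energy of 9.8 kcal/mol. The way back has a 24.5 kcal/mol reverse barrier above the product. The forward climb is a barrier of 34.4 kcal/mol above the separate reactants. On that height, the blind forecast of 30.0 kcal/mol for the barrier came out 4.4 kcal/mol too low.

What remains is the look of the saddle point as a whole: the blind forecast that the transition state would be central does not hold: this is a late transition state.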